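The alkene `[CH2:5]=[CH:7]C(N)=O` carries an amide group on C7, while C5 is a bare methylene end. Its partner is an azide, and the two azides differ in one place: `C[N:9]=[N+:3]=[N-:8]` has a methyl group on N9, and `N#Cc1ccc([N:9]=[N+:3]=[N-:8])cc1` has a 4-cyanophenyl group on that atom, with the cyano group at the para position of the ring. N9-C5 and N8-C7 are the two new bonds, and C5-C7 and N9-N3 drop to single bonds, closing a ring of five atoms: N9, N3, N8, C7 and C5. The varied group therefore stands directly on a reacting atom, one that takes on a new bond.

The forecaster reasoned that the amide would make the alkene electron-poor and that the electron-rich end of the azide would drive the bond formation. The forecaster pictured the methyl group as a mild donor that would suit this pairing. The forecaster argued that a 4-cyanophenyl group would pull density out of the azide and leave it a poorer electron source. The forecaster expected the conjugation between ring and N9 to be partly lost as N9 bends toward C5, at an extra distortion cost for the aryl azide. The forecaster also thought that the ring would repay some of this by delocalizing charge built up at N9. The forecaster concluded that the methyl member would have the lower barrier, and it judged the size of the gap as well.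

The level is ωB97M-V/def2-TZVP//B3LYP-D3(BJ)/def2-SVP in the gas phase and the energies are given in electronic energy, unless something else is named; a barrier is counted from the separated molecules. On the direction, the blind forecast that the methyl member would have the lower barrier holds: the barrier in electronic energy above the separated molecules at ωB97M-V/def2-TZVP//B3LYP-D3(BJ)/def2-SVP in the gas phase for the methyl member, 14.2 kcal/mol, is lower than that for the 4-cyanophenyl member, 16.1 kcal/mol. The blind forecast of 1.5 kcal/mol for the gap by which the methyl member would lie below the other, both barriers taken in electronic energy above the separated molecules at ωB97M-V/def2-TZVP//B3LYP-D3(BJ)/def2-SVP in the gas phase, came out 0.4 kcal/mol too small, which counts as a hit. In the calculation, the barrier in electronic energy above the separated molecules at ωB97M-V/def2-TZVP//B3LYP-D3(BJ)/def2-SVP in the gas phase of the 4-cyanophenyl member lies 1.9 kcal/mol above that of the methyl member.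

The varied group stands on N9. The next bond to ask about is N9-C5, then N8-C7 at the terminal nitrogen. Bond orders are Wiberg bond orders in the IAO basis, at B3LYP-D3(BJ)/def2-SVP. The two members are about the same in the mean share of their change in bond order that the two forming bonds have made, the share of its change in bond order that N9-C5 has made and the share of its change in bond order that N8-C7 has made, all at the transition state. At the transition state of the 4-cyanophenyl member, N9-C5 and N8-C7 are about equally far along. On how evenly the bonds change, the synchronicity at the transition state of the 4-cyanophenyl member, 0.96, is larger than that at the transition state of the methyl member, 0.87. Along the path, the transition state is early in both members. Where the step ends, with the ring closed, the reaction energy in electronic energy between the separate, relaxed molecules of the two sides at ωB97M-V/def2-TZVP//B3LYP-D3(BJ)/def2-SVP in the gas phase for the methyl member, -33.7 kcal/mol, and that for the 4-cyanophenyl member, -33.7 kcal/mol, are about the same. A final look goes to the level of the geometries, where the barrier in electronic energy above the separated molecules at B3LYP-D3(BJ)/def2-SVP in the gas phase for the methyl member, 9.0 kcal/mol, and that for the 4-cyanophenyl member, 9.8 kcal/mol, are about the same.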